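On seeing `O=[C:6]1[C:7](=[O:5])[CH:9]=[CH:2][CH2:1]1` beside `O=[C:6]1[O:5]/[C:7]1=[CH:9]/[CH:2]=[CH2:1]`, the forecaster thought of a carbonyl carbon that moves from a carbon neighbour to an oxygen neighbour. The drawn structures show as much. C6-C1 breaks and C6-O5 forms, so the carbon ring of the reactant opens and a small ring of C6, O5 and C7 closes. Along the chain between the two ends, C1-C2 rises to a double bond, C2-C9 drops to a single bond, C9-C7 rises to a double bond and C7-O5 drops to a single bond. The reacting atoms make up a ring of six atoms at the transition state.

The forecaster reasoned that the electrons could shift along the conjugated chain without any electronic prohibition. It reasoned that the cost would lie elsewhere, in contracting a comfortable ring to a small one. The forecaster argued that a strong carbon-carbon bond and a carbonyl double bond would be traded for a weaker carbon-oxygen single bond. The product should therefore lie high above the reactant, and the forecaster inferred that the saddle point would look like the product. The breaking bond was expected to be stretched beyond its midpoint, and the forming bond was expected to be close to its final length. The forecaster held that the neighbouring carbonyl group and the conjugated chain could spread developing charge, but it thought that this help would fall short of the cost. A very high barrier was expected on these grounds.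

The geometry comes first. In the reactant minimum the calculation gives a C6-C1 distance of 1.53 Å at the reactant end of the path. At the saddle point it gives lengths of 1.78 Å for C6-O5 and 3.30 Å for C6-C1 at the transition state. For the closed ring of the product it gives a C6-O5 distance of 1.38 Å at the product end of the path. At the saddle point the forming bond is thus further from its final length than the forecaster's words suggested.

How far has each bond changed electronically? For what comes next, the charges are IAO charges and the bond orders are of Wiberg's kind, in the IAO basis, at B3LYP-D3(BJ)/def2-SVP. The calculation gives a bond order of 0.01 for C6-C1 at the transition state and a bond order of 0.49 for C6-O5. In terms of progress, C6-C1 has made 99% of its change in bond order, while C6-O5 has made 48% of its change in bond order. Accordingly, at the transition state, C6-O5 is less advanced than C6-C1. Over the pair, on average the two forming and breaking bonds stand at 73% of their change in bond order at the transition state, and the calculation assigns a synchronicity of 0.65 at the transition state. Along the chain it finds a bond order of 1.86 for C1-C2 at the transition state, a bond order of 1.14 for C2-C9 and a bond order of 1.53 for C9-C7. The former carbonyl bond shows a bond order of 1.13 for C7-O5.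

The charges on the migrating carbon and on the oxygen that receives it are the next question. The calculation gives C6 with a charge of 0.33 e at the reactant end of the path and O5 with a charge of -0.35 e. At the saddle point it gives C6 with a charge of 0.52 e at the transition state and O5 with a charge of -0.45 e.

Now the energies, for which a convention is needed: barriers are counted from the minimum at the reactant end of the path; unless something else is named they are given in electronic energy, in the gas phase, at ωB97M-V/def2-TZVP//B3LYP-D3(BJ)/def2-SVP. The calculation gives a reaction energy of 44.2 kcal/mol in electronic energy between the minima at the two ends of the path at ωB97M-V/def2-TZVP//B3LYP-D3(BJ)/def2-SVP in the gas phase. For the climb to the saddle point it gives a 53.8 kcal/mol barrier in electronic energy above the minimum at the reactant end of the path at ωB97M-V/def2-TZVP//B3LYP-D3(BJ)/def2-SVP in the gas phase.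

The guesses can then be taken one at a time. On the height of the climb, the blind forecast of 58.0 kcal/mol for the barrier in electronic energy above the minimum at the reactant end of the path at ωB97M-V/def2-TZVP//B3LYP-D3(BJ)/def2-SVP in the gas phase came out 4.2 kcal/mol too high. On the forming bond, the blind forecast of 1.75 Å for C6-O5 at the transition state came out 0.03 Å too short, which counts as a hit. On the breaking bond, the forecast of 2.25 Å for C6-C1 came out 1.05 Å too short. On the place of the saddle point along the path, the blind forecast that the transition state would be late holds: this is a late transition state.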